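Note to self, read the drawing carefully: `c1(cc(c(cc1)NC(=O)c1cc(ccc1O)Cl)Cl)NCc1c[c:6]c(nc1)OC[CH:5]=[CH2:1]>>c1c(c(cc(NCc2cnc3OC[C@@H:5]([CH2:1])[c:6]3c2)c1)Cl)NC(=O)c1c(ccc(Cl)c1)O`. C6 is the ring carbon with the open valence. One of its neighbours is the ring carbon that carries the oxygen, and the other carries just a hydrogen. That oxygen holds a methylene group, and the methylene holds C5, which is double-bonded to the terminal C1. So the alkene is tethered to the ring right beside the radical centre. The aminomethyl arm, with the rest of the molecule behind it, stands on a ring carbon that is not bonded to C6.

The change drawn is an attack of an aryl radical on an allyl group that makes a five-membered ring.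

C5-C6 is the new bond. Nothing breaks as drawn. C1-C5 falls to a single bond, and in the product the terminal C1 carries the radical, while C5 is drawn as a stereocentre.

Open questions: how close are C5 and C6 at the saddle point, and how stretched is the alkene there? What is the barrier? Where does the step finish?

The transition state shows C5-C6 at 2.28 Å at the transition state and C1-C5 at 1.35 Å in the transition state. For comparison, the drawn double bond comes out with C1-C5 measuring 1.32 Å at the reactant end of the path. The new bond and the former double bond then appear as C5-C6 at 1.51 Å at the end of the path and C1-C5 at 1.48 Å in the path's last minimum.

On to the energies: gas-phase electronic energy is meant, counted from the reactant-side minimum. A neural network potential named OrbMol v2 gave energies and geometries. For the climb to this transition state, the computation gives a 3.0 kcal/mol barrier. The whole step comes with a -34.4 kcal/mol reaction energy from one end of the path to the other. The barrier is that of a single starting conformer. The potential aims to copy ωB97M-V in def2-TZVPD.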